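The groups next to the metal answer your question about where the hydrogen on the six-membered ring goes. Here is the step: `[Rh+:6]<-1<-2<-3<-4([N:5](OC)C(=O)c5c(cc(/C=C/c6ccsc6)n([cH:4]5)CC)=O)(<-[c]5([c]1(C)[c]2([c-]3(C)[c]45C)C)C)[O:2]C(=[O:3])C>>[Rh+:6]<-1<-2<-3<-45(<-[O:2]=C([OH:3])C)([c:4]6n(c(/C=C/c7cscc7)cc(c6C(=O)[N:5]5OC)=O)CC)<-[c]5([c]4([c]3(C)[c-]1(C)[c]25C)C)C` At the start Rh6 carries pentamethylcyclopentadienyl and acetate. N5 sits on Rh6 as well, and it carries a methoxy group and the carbonyl group that links it to the six-membered ring. Structures and energies are those of a neural network potential, OrbMol v2. The charges drawn on the metal and on its ring cancel, and the complex is neutral. On that ring, C4 holds H4 and stands beside the ring nitrogen, which bears an ethyl group. The other neighbour of that nitrogen carries an alkene that leads to a thiophene. In the acetate, O2 lies on Rh6 and O3 is the carbonyl oxygen, within reach of H4. The change drawn is a metalation of an aromatic carbon by rhodium, with the proton passed to a bound carboxylate. By the drawing, Rh6-C4 and H4-O3 form, and C4-H4 breaks. By the end, Rh6, N5, the carbonyl carbon, the neighbouring ring carbon and C4 form a five-membered ring, and acetic acid stays on Rh6 through O2.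

Now the drawing leaves some questions open. How far must Rh6 travel to reach C4? Rh6-C4 runs from 2.73 Å through 2.29 Å at the saddle point to 2.05 Å. Where is H4 as it crosses to the acetate? C4-H4 is 1.08 Å at the start and 1.39 Å at the saddle point. H4-O3 is 1.25 Å at the transition state and 0.98 Å at the end. Does H4 cross in a line from C4 to O3? The angle C4-H4-O3 is 170° at the saddle. Does O2 keep its hold on Rh6 during the transfer? At the transition state Rh6-O2 is 2.11 Å; it is 2.08 Å at the start and 2.17 Å at the end. What angle does the new five-membered ring take at the metal? At the transition state the angle N5-Rh6-C4 is 78°, at the end 79°.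

Finally, what does the step cost? OrbMol v2 approximates ωB97M-V/def2-TZVPD, and a small network taught at that level on like steps corrected the electronic energies. The start is the form with one arm of the carboxylate free, and the cost of reaching it from the chelate is not counted. Energies are gas-phase electronic energy, counted from the starting form. The step needs a climb of 23.9 kcal/mol to the saddle point. The path began from one initial conformer. Counted from the start, the final form is 10.5 kcal/mol higher. That leaves 13.4 kcal/mol for the reverse step. Electronic energies include no zero-point energy, while a hydrogen moves in this step.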